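Student: If I quote a barrier for this ring closure, how much does the number move when the level of theory changes?

Tutor: Let us begin with the molecule as drawn, `O1[CH:1]=[N:6][NH:3][CH:5]=[CH:4]1`. It is a six-membered ring that holds one oxygen and two nitrogens. The oxygen is bonded to C1 on one side and to C4 on the other. C1 carries a hydrogen and is drawn with a double bond to N6. N6 is bonded to N3, which carries a hydrogen. N3 is bonded to C5, and C5 is drawn with a double bond to C4. So the two carbons next to the oxygen each belong to a double bond.

Now the product, `O1[C@H:1]2[N:6]=[NH+:3][CH-:5][C@@H:4]12`. The bond C1-C4 forms. C1 and C4 are both bonded to the oxygen already, so a three-membered ring of oxygen, C1 and C4 closes, joined along C1-C4 to a five-membered ring of C1, N6, N3, C5 and C4. In the drawing, C4-C5 drops to a single bond, C1-N6 drops to a single bond and N3-N6 rises to a double bond. A formal positive charge is drawn on N3 and a formal negative charge on C5. At the saddle point the reacting atoms C1 and C4 form a ring of three atoms with the oxygen, a spectator that stays bonded to both.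

The saddle point and the minima on both sides of it were optimised at B3LYP-D3(BJ)/def2-SVP; each of the other levels is a single point on those geometries. Three things are open. How high is the barrier at the geometry's own level? What do the other levels give for it? And how is the product end placed against the reactant end?

A convention comes before any energy: barriers are counted from the minimum at the reactant end of the path; unless something else is named they are given in electronic energy, in the gas phase, at B3LYP-D3(BJ)/def2-SVP.

For the barriers, with the saddle point and the minima on both sides kept as optimised at B3LYP-D3(BJ)/def2-SVP, the barrier in electronic energy above the minimum at the reactant end of the path in the gas phase comes to 26.0 kcal/mol at B3LYP-D3(BJ)/def2-SVP, 25.6 kcal/mol at B3LYP/def2-SVP, 24.9 kcal/mol at M06-2X/def2-TZVP and 25.3 kcal/mol at ωB97M-V/def2-TZVP.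

Next the reaction energies, in the same order of levels. At the geometry's own level the calculation gives a reaction energy of 24.6 kcal/mol in electronic energy between the minima at the two ends of the path at B3LYP-D3(BJ)/def2-SVP in the gas phase. With the dispersion term left out it gives a reaction energy of 24.3 kcal/mol in electronic energy between the minima at the two ends of the path at B3LYP/def2-SVP//B3LYP-D3(BJ)/def2-SVP in the gas phase. The third level yields a reaction energy of 23.3 kcal/mol in electronic energy between the minima at the two ends of the path at M06-2X/def2-TZVP//B3LYP-D3(BJ)/def2-SVP in the gas phase. The fourth yields a reaction energy of 23.7 kcal/mol in electronic energy between the minima at the two ends of the path at ωB97M-V/def2-TZVP//B3LYP-D3(BJ)/def2-SVP in the gas phase.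

Now your question proper, the shifts of the barrier against the geometry's own level. For the dispersion term the calculation finds that at B3LYP-D3(BJ)/def2-SVP, in electronic energy, the D3(BJ) dispersion term moves the barrier, counted from the minimum at the reactant end of the path, by 0.4 kcal/mol, which counts as about the same. For the next level it finds that in electronic energy in the gas phase, the change from B3LYP-D3(BJ)/def2-SVP to M06-2X/def2-TZVP//B3LYP-D3(BJ)/def2-SVP lowers the barrier, counted from the minimum at the reactant end of the path, by 1.1 kcal/mol. And for the remaining one, in electronic energy in the gas phase, the change from B3LYP-D3(BJ)/def2-SVP to ωB97M-V/def2-TZVP//B3LYP-D3(BJ)/def2-SVP moves the barrier, counted from the minimum at the reactant end of the path, by 0.7 kcal/mol, which counts as about the same.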